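`c1ccc(C[C@@H:1]([O:3][CH:6]=[CH2:4])[CH:8]=[CH2:2])cc1`

Start at C1 in `[CH2:4]=[CH:6][O:3][C@@H:1]([CH:8]=[CH2:2])Cc1ccccc1`: it carries one hydrogen, the oxygen O3, a benzyl group and a vinyl group, and as drawn it is a stereocentre. The benzyl group is a methylene joined to an unsubstituted phenyl ring, and it is the one group on the reacting atoms apart from hydrogens. The vinyl group on C1 is made of C8, which carries one hydrogen, and C2, a terminal methylene. On its other side O3 carries a second vinyl group, made of C6, with one hydrogen, and C4, again a terminal methylene. The molecule is an ether with two different carbon groups on one oxygen. With the labels on, `c1ccc(C[C@@H:1]([O:3][CH:6]=[CH2:4])[CH:8]=[CH2:2])cc1` shows the reacting atoms as one chain: C2, C8, C1, O3, C6, C4. Both ends of that chain are unsubstituted methylene carbons.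

The step joins those two ends: the new bond C4-C2 forms, and in the same step O3-C1 breaks. Along the chain, C6-O3 rises to a double bond, C1-C8 rises to a double bond, C4-C6 drops to a single bond and C8-C2 drops to a single bond. At the transition state the reacting atoms form a ring of six atoms, in a boat shape.

The product `[O:3]=[CH:6][CH2:4][CH2:2]/[CH:8]=[CH:1]/Cc1ccccc1` is an open-chain aldehyde. O3 is now the aldehyde oxygen on C6, which still carries its one hydrogen. C4 and C2 are two adjacent methylene groups in the chain, with C4 next to the aldehyde carbon. C8 and C1 are the two carbons of the trans double bond, each with one hydrogen. The benzyl group stays on C1, with its phenyl ring unchanged. Ether and aldehyde are isomers, as the whole reaction shows: `c1ccc(C[C@@H:1]([O:3][CH:6]=[CH2:4])[CH:8]=[CH2:2])cc1>>c1ccc(C/[CH:1]=[CH:8]/[CH2:2][CH2:4][CH:6]=[O:3])cc1`.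

42 reactions that we have computed ourselves make up a card of this reaction's class: each, as drawn, a Claisen-type [3,3]-sigmatropic rearrangement of an allyl vinyl or allyl aryl ether, sulfide or amine, each with a path that joins its two ends; all of them are computed here along the path that passes through a boat-shaped saddle point and forms the new stereogenic double bond in the (E) form, and start from a 4-substituted allyl vinyl ether. At ωB97M-V/def2-TZVP//B3LYP-D3(BJ)/def2-SVP in the gas phase, all energies are electronic; a barrier counts from the minimum at the reactant end of the path. Eight of ten barriers of the card lie between 32.3 kcal/mol and 36.5 kcal/mol; the median is 34.6 kcal/mol. Tried on its own members, each left out in turn, the median of the others misses the calculated barrier by 1.3 kcal/mol on the mean; 76% of these estimates lie within two kcal/mol. For this reaction the estimate, the median of the other members, is 34.6 kcal/mol. The barrier from the calculation itself is 36.5 kcal/mol. That lies at the upper edge of the span of the card's middle eight tenths. The estimate missed by 1.9 kcal/mol, too low; that is larger than the card's mean error of 1.3 kcal/mol. At the saddle point, for C4-C2 the card's middle eight tenths run from 2.45 Å to 2.62 Å, the card's estimate is 2.56 Å, the calculated length 2.45 Å; for O3-C1 the card's middle eight tenths run from 2.00 Å to 2.08 Å, the card's estimate is 2.02 Å, the calculated length 2.01 Å. Judged by how far the bond changes have come, the transition state is central.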